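A: Take the trimethylsilyl member as drawn: `C[Si](C)(C)[C:1](=[CH2:6])[CH2:8][S@:5](C)=[O:4]>>C[Si](C)(C)[C:1]([CH2:6][O:4][S:5]C)=[CH2:8]`. On the left, C8 is a methylene joined to C1 and to S5. S5 carries a methyl group and the oxygen O4. C1 has its double bond to the methylene end C6, and the silicon of the trimethylsilyl group stands directly on C1.

B: And the other member?

A: `COC(=O)C[C:1](=[CH2:6])[CH2:8][S@@:5](C)=[O:4]>>COC(=O)C[C:1]([CH2:6][O:4][S:5]C)=[CH2:8]`. The one change is the group on C1, which is now (methoxycarbonyl)methyl: a methylene joined to an ester group.

B: What has to happen to these atoms?

A: C6-O4 forms and C8-S5 breaks. C1-C8 gains double-bond character, and C6-C1 and S5-O4 each drop to a single bond. At the transition state the reacting atoms C6, C1, C8, S5 and O4 form a ring of five atoms.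

B: The varied group therefore sits on a reacting atom?

A: Yes, on C1 itself. As drawn, C1 keeps its three neighbours, yet its bonds to C6 and C8 both change.

B: What would one expect from the structures alone?

A: The forecaster reasoned that C1 would be the central carbon of an allyl unit, at a node of the nonbonding orbital. It expected groups there to feel little of the charge shift at the ends. The forecaster thought the ester-bearing methylene would slightly drain the alkene of electron density. The forecaster reasoned that the polarisable trimethylsilyl donor would loosen the double bond. It expected the trimethylsilyl member to have the lower barrier and guessed a value for the gap. What follows is electronic energy at ωB97M-V/def2-TZVP on geometries from B3LYP-D3(BJ)/def2-SVP in the gas phase wherever nothing else is named, with each barrier counted from the reactant at its lowest located minimum. The blind forecast that the trimethylsilyl member would have the lower barrier holds: the barrier in electronic energy above the reactant at its lowest located minimum at ωB97M-V/def2-TZVP//B3LYP-D3(BJ)/def2-SVP in the gas phase for the (methoxycarbonyl)methyl member, 29.9 kcal/mol, is higher than that for the trimethylsilyl member, 27.2 kcal/mol. On the size of that gap, the blind forecast of 1.5 kcal/mol for the gap by which the trimethylsilyl member would lie below the other, both barriers taken in electronic energy above the reactant at its lowest located minimum at ωB97M-V/def2-TZVP//B3LYP-D3(BJ)/def2-SVP in the gas phase, came out 1.2 kcal/mol too small, which counts as a hit.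

B: Put from one member to the other, what does the change on C1 do?

A: The barrier in electronic energy above the reactant at its lowest located minimum at ωB97M-V/def2-TZVP//B3LYP-D3(BJ)/def2-SVP in the gas phase of the trimethylsilyl member lies 2.7 kcal/mol below that of the (methoxycarbonyl)methyl member.

B: Now the transition states. What of C6-O4 and C8-S5 in the trimethylsilyl member?

A: Charges are IAO charges and bond orders are Wiberg bond orders in the IAO basis, at B3LYP-D3(BJ)/def2-SVP. At the transition state of the trimethylsilyl member, C8-S5 is further along than C6-O4.

B: And in the other member?

A: At the transition state of the (methoxycarbonyl)methyl member, C6-O4 is less advanced than C8-S5.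

B: Where do they stand along the path, and how do the reacting atoms compare?

A: The transition state is central in both members. Across the pair, the two members are about the same in the mean share of their change in bond order that the two forming and breaking bonds have made, the charge on C6, the charge on C8, the charge on O4 and the synchronicity, all at the transition state.

B: S5 stands at one end of the breaking bond. What charge sits there?

A: In the calculation, the charge on S5 at the transition state of the trimethylsilyl member, 0.68 e, is more positive than that at the transition state of the (methoxycarbonyl)methyl member, 0.65 e.

B: Where does the step end?

A: For the two products, the reaction energy in electronic energy between the separate, relaxed molecules of the two sides at ωB97M-V/def2-TZVP//B3LYP-D3(BJ)/def2-SVP in the gas phase for the (methoxycarbonyl)methyl member, 2.1 kcal/mol, and that for the trimethylsilyl member, 2.1 kcal/mol, are about the same.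

B: And the two barriers from the method that made the geometries?

A: The barrier in electronic energy above the reactant at its lowest located minimum at B3LYP-D3(BJ)/def2-SVP in the gas phase for the (methoxycarbonyl)methyl member, 15.8 kcal/mol, and that for the trimethylsilyl member, 16.0 kcal/mol, are about the same.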